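Here is the step: `CC1=CCC(C)(C)C[C@H]2[C@H]1CC[C:7]2=[O:5].[IrH+:1]<-1<-2<-3<-4<-5(<-[cH]6[cH]1[cH]4[cH-]3[cH]62)[O:4]CC[NH:3]5C>>CC1=CCC(C)(C)C[C@H]2[C@H]1CC[C@@H:7]2[OH:5].[Ir+:1]1<-2<-3<-4<-5(<-[cH]6[cH-]2[cH]3[cH]4[cH]65)[N:3](CC[O:4]1)C`. Start at the methyl on the ring alkene of the ketone partner. Walk round that ring past the gem-dimethyl carbon to the ring-fusion carbons, then cross into the fused ring that carries the ketone, where C7 is bonded to O5 and to a ring-fusion carbon. Now hop to the other partner and begin at the methyl on N3, which also carries H3. A methylene chain runs from N3 to O4, and both atoms are bonded to Ir1, which also carries H1. An arrow marks a ligand atom that lends electrons to the metal, and neighbouring carbons with arrows are held side-on as one unit. In the starting complex Ir1 carries cyclopentadienyl and an amino alkoxide. The whole is neutral, as the charges drawn on the metal and on its ring cancel. Energies and geometries come from the neural network potential OrbMol v2. In the drawing C7-H1 and O5-H3 form while Ir1-H1 and N3-H3 break. The step is a transfer of two hydrogens, one from iridium and one from nitrogen, to a carbonyl group. The two drawn molecules lie together as a single complex at the start and at the end.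

The forecaster had the structures, the type of step, the method and a remark on the start, but no number. It read a saturated metal hydride beside a protic amine and pictured an outer-sphere, concerted but uneven step, with H1 reaching C7 as hydride first and H3 following to O5 as a proton. It took the start for a hydrogen-bonded encounter complex, which would lift the barrier somewhat. It judged the bare cyclopentadienyl ring a weak donor, the alkoxide a helpful one and the ring-fusion carbon beside C7 an obstacle to approach, and it settled on a moderate barrier. It weighed the lost carbonyl pi bond and the lost Ir1-H1 and N3-H3 bonds against the new bonds to H1 and H3, and it counted on nitrogen and oxygen donation into iridium, plus contact between the new alcohol and N3 or O4, to support the amido product. It reasoned that the step sat near neutral. It then placed the saddle point fairly central, perhaps a touch late.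

OrbMol v2 aims to copy ωB97M-V/def2-TZVPD; a small network trained at this level on similar steps corrected its electronic energies. The electronic energies contain no zero-point energy, while a hydrogen moves in this step. The scale is gas-phase electronic energy, from the starting form. The step has to clear a 24.4 kcal/mol barrier. The barrier is counted from a single conformer and arrangement of the partners, and a lower one is not ruled out. For the barrier the forecast was 12.0 kcal/mol, 12.4 kcal/mol too low. The second minimum sits 10.3 kcal/mol above the first. For end minus start the forecast was 2.0 kcal/mol, 8.3 kcal/mol too low.

Now for the geometry. The hydride still bridges metal and carbon at the saddle point, nearer to carbon, while the proton is on the move. Follow H1 first. Ir1-H1 is 1.59 Å in the starting form and 1.81 Å at the top of the barrier; for Ir1-H1 in the transition state the guess stood at 1.73 Å, 0.08 Å too short. C7-H1 goes from 1.26 Å at the top of the barrier to 1.10 Å in the final form; the guess for C7-H1 at the transition state, 1.52 Å, was 0.26 Å too long. Then follow H3. In the starting form N3-H3 is 1.02 Å, at the top of the barrier 1.22 Å. O5-H3 is 0.97 Å in the final form. The saddle-point length of O5-H3 is left out, as the method fixes it less well. The carbonyl and the chelate move as well. O5-C7 comes to 1.32 Å at the top of the barrier, against 1.21 Å in the starting form and 1.41 Å in the final form. At the top of the barrier Ir1-N3 comes to 2.08 Å; it is 2.15 Å in the starting form and 1.93 Å in the final form. Ir1-O4 moves from 2.05 Å in the starting form to 2.01 Å at the top of the barrier and to 1.96 Å in the final form. The angles at H1 and H3 finish the picture. The angle Ir1-H1-C7 measures 152° at the top of the barrier, and at the top of the barrier the angle N3-H3-O5 comes to 168°.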